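Which groups sit on the reacting atoms of `C[C:6]([CH:5]=[CH2:7])=[CH2:1].c1cc(C[CH:3]=[O:9])ccn1>>C[C:6]1=[CH:5][CH2:7][C@@H:3](Cc2ccncc2)[O:9][CH2:1]1`? C6 carries a methyl group and is bonded to the methylene end C1, while C5 links C6 to the methylene end C7. The aldehyde carbon C3 carries a methylene link to a pyridine ring, and O9 is its oxygen. Two bonds form, C7-C3 and C1-O9. C5-C6 rises to a double bond, while C7-C5, C6-C1 and C3-O9 each drop to a single bond.

The step drawn here, read from left to right, is a hetero-Diels-Alder reaction of a diene with a heterodienophile.

At the transition state the reacting atoms form a ring of six atoms, endo.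

What would one expect before any calculation? The forecaster reasoned that an aldehyde without a Lewis acid was a poor dienophile toward a simple alkyl diene. It reasoned that the carbon-oxygen pi bond was strong and polar. It thought the orbital gap to the diene was large. It reasoned that the pyridine ring one carbon removed could exert a weak inductive pull at most. The forecaster concluded that the barrier would stand above that of an all-carbon cycloaddition with an activated alkene. The forecaster expected a release of energy smaller than in the all-carbon case because the carbon-oxygen pi bond was strong.

Before any height means anything, its convention has to be fixed. Unless something else is named, an energy here is an electronic energy at ωB97M-V/def2-TZVP on geometries from B3LYP-D3(BJ)/def2-SVP in the gas phase and a barrier is counted from the separated molecules.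

So how high is the climb? The calculation gives a barrier of 24.2 kcal/mol at ωB97M-V/def2-TZVP//B3LYP-D3(BJ)/def2-SVP in the gas phase, in electronic energy, above the separated molecules. The blind forecast of 34.0 kcal/mol for the barrier in electronic energy above the separated molecules at ωB97M-V/def2-TZVP//B3LYP-D3(BJ)/def2-SVP in the gas phase turned out 9.8 kcal/mol too high.

Does that figure survive a change in the kind of energy? Zero-point energy brings a barrier of 26.3 kcal/mol at ωB97M-V/def2-TZVP//B3LYP-D3(BJ)/def2-SVP in the gas phase, in electronic energy with zero-point energy, above the separated molecules. Enthalpy brings a barrier of 25.4 kcal/mol at ωB97M-V/def2-TZVP//B3LYP-D3(BJ)/def2-SVP in the gas phase, in enthalpy, above the separated molecules. Free energy opens with a barrier of 39.5 kcal/mol at ωB97M-V/def2-TZVP//B3LYP-D3(BJ)/def2-SVP in the gas phase, in free energy (harmonic, 1 atm), above the separated molecules. The treatment of the low modes then yields a barrier of 40.4 kcal/mol at ωB97M-V/def2-TZVP//B3LYP-D3(BJ)/def2-SVP in the gas phase, in free energy (low modes after Grimme, 1 atm), above the separated molecules.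

What about the reference state? For dissolved molecules, the standard state of a free energy is the molar reference concentration at which each species is counted. On that footing the harmonic treatment yields a barrier of 37.6 kcal/mol at ωB97M-V/def2-TZVP//B3LYP-D3(BJ)/def2-SVP in the gas phase, in free energy (harmonic, 1 M), above the separated molecules. The low-mode treatment yields a barrier of 38.5 kcal/mol at ωB97M-V/def2-TZVP//B3LYP-D3(BJ)/def2-SVP in the gas phase, in free energy (low modes after Grimme, 1 M), above the separated molecules.

And if the geometries stay put while the method changes? The barrier in electronic energy above the separated molecules in the gas phase, always with the saddle point and the minima on both sides as optimised at B3LYP-D3(BJ)/def2-SVP, comes to 17.3 kcal/mol at B3LYP-D3(BJ)/def2-SVP, 24.5 kcal/mol at M06-2X/def2-TZVP, 19.1 kcal/mol at PBE0-D3(BJ)/def2-TZVP, 20.6 kcal/mol at ωB97X-D/def2-SVP and 24.2 kcal/mol at ωB97M-V/def2-TZVP.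

How far does each stand from the level of the geometries? In electronic energy in the gas phase, the change from B3LYP-D3(BJ)/def2-SVP to PBE0-D3(BJ)/def2-TZVP//B3LYP-D3(BJ)/def2-SVP raises the barrier, counted from the separated molecules, by 1.8 kcal/mol. Likewise, in electronic energy in the gas phase, the change from B3LYP-D3(BJ)/def2-SVP to ωB97X-D/def2-SVP//B3LYP-D3(BJ)/def2-SVP raises the barrier, counted from the separated molecules, by 3.3 kcal/mol. Finally, in electronic energy in the gas phase, the change from B3LYP-D3(BJ)/def2-SVP to M06-2X/def2-TZVP//B3LYP-D3(BJ)/def2-SVP raises the barrier, counted from the separated molecules, by 7.2 kcal/mol.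

Where does the step lead? The path shows a -23.7 kcal/mol reaction energy at ωB97M-V/def2-TZVP//B3LYP-D3(BJ)/def2-SVP in the gas phase, in electronic energy, between the minima at the two ends of the path. The geometry level shows a -22.3 kcal/mol reaction energy at B3LYP-D3(BJ)/def2-SVP in the gas phase, in electronic energy, between the minima at the two ends of the path. The separated molecules show a -29.9 kcal/mol reaction energy at ωB97M-V/def2-TZVP//B3LYP-D3(BJ)/def2-SVP in the gas phase, in electronic energy, between the separate, relaxed molecules of the two sides. The blind forecast of -14.0 kcal/mol for the reaction energy in electronic energy between the separate, relaxed molecules of the two sides at ωB97M-V/def2-TZVP//B3LYP-D3(BJ)/def2-SVP in the gas phase turned out 15.9 kcal/mol too high.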